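The bonds to make in `COC(=O)[C:5](C#N)=[N+:3]=[N-:8].FC(F)(F)[C:9]#[N:6]>>COC(=O)[C@:5]1(C#N)[N:3]=[N:8][N:6]=[C:9]1C(F)(F)F` are C5-C9 and N8-N6. Two bonds form, and I look for what has to give way. Every pair of atoms bonded on the left stays bonded on the right, so nothing breaks outright. C5-N3 drops to a single bond. C9-N6 is triple on the left and double on the right. C5 is the diazo carbon, and it carries the ester group and a cyano group. C9 is the carbon of the other cyano group, the one that reacts, and it carries the trifluoromethyl group. N8 is the terminal nitrogen of the diazo unit, and N3 is the central one. So the chain C5, N3, N8 closes onto the pair C9, N6, and the product has a ring of five atoms.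

The step drawn here, read from left to right, is a 1,3-dipolar cycloaddition of a diazo compound to a cyano group.

The saddle point and the minima on both sides were optimised at B3LYP-D3(BJ)/def2-SVP. At that saddle point the reacting atoms form a ring of five atoms. Now my questions. How high is the barrier at that level? What does a change of functional give for it? What does a change of basis set give after that? And what is the reaction energy each time?

Unless something else is named, barriers are counted from the separated molecules and given in electronic energy, in the gas phase, at B3LYP-D3(BJ)/def2-SVP. I begin with the level of the geometries. Here the calculation gives a barrier that comes to 19.7 kcal/mol in electronic energy above the separated molecules at B3LYP-D3(BJ)/def2-SVP in the gas phase. For the whole step I write down a reaction energy of 1.2 kcal/mol in electronic energy between the separate, relaxed molecules of the two sides at B3LYP-D3(BJ)/def2-SVP in the gas phase.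

Now I change the functional and keep the basis set. The geometries stay as optimised, and each energy is a single point on them. Computed this way, the step has a barrier that comes to 18.8 kcal/mol in electronic energy above the separated molecules at PBE0-D3(BJ)/def2-SVP//B3LYP-D3(BJ)/def2-SVP in the gas phase. For the whole step I then note a reaction energy of -5.8 kcal/mol in electronic energy between the separate, relaxed molecules of the two sides at PBE0-D3(BJ)/def2-SVP//B3LYP-D3(BJ)/def2-SVP in the gas phase. Set against B3LYP-D3(BJ)/def2-SVP, PBE0-D3(BJ)/def2-SVP//B3LYP-D3(BJ)/def2-SVP moves the barrier, counted from the separated molecules, by 0.9 kcal/mol: the two values count as about the same; both barriers are in electronic energy in the gas phase.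

That settles the second question, and I move on. Next I keep this functional and change the basis set. The geometries stay untouched again. The step now shows a barrier that comes to 22.9 kcal/mol in electronic energy above the separated molecules at PBE0-D3(BJ)/def2-TZVP//B3LYP-D3(BJ)/def2-SVP in the gas phase. Across the whole step stands a reaction energy of -2.6 kcal/mol in electronic energy between the separate, relaxed molecules of the two sides at PBE0-D3(BJ)/def2-TZVP//B3LYP-D3(BJ)/def2-SVP in the gas phase. Set against B3LYP-D3(BJ)/def2-SVP, PBE0-D3(BJ)/def2-TZVP//B3LYP-D3(BJ)/def2-SVP raises the barrier, counted from the separated molecules, by 3.2 kcal/mol; both barriers are in electronic energy in the gas phase.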